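What bonds change in the step `C/[C:9](=[N:4]\c1ccccc1Cl)[O:7][c:2]1ccccc1>>C[C:9]([N:4](c1ccccc1Cl)[c:2]1ccccc1)=[O:7]`, and how high is its barrier? The bond to be made is C2-N4, and the bond to be broken is C2-O7.

The step drawn here, read from left to right, is a Chapman rearrangement.

The reactant is an aryl imidate. Its central carbon, C9, bears a methyl group, a double bond to N4 and a single bond to O7. N4 carries a chlorophenyl ring, with the chlorine on the ring carbon next to the one bonded to N4. O7 carries an unsubstituted phenyl ring, and C2 is the carbon of that ring bonded to O7. The four atoms C2, O7, C9 and N4 form an open chain, with C2 at one end and N4 at the other.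

One molecule turns into an isomer: no atom enters or leaves. The phenyl ring is the group that shifts, from O7 to N4, both of them bonded to C9. In the same step, O7-C9 rises to a double bond and C9-N4 drops to a single bond. The methyl group stays on C9, and the chlorophenyl ring stays on N4.

The product is a tertiary amide. The new bond C2-N4 gives N4 a phenyl ring beside its chlorophenyl ring and C9, while O7 is now the carbonyl oxygen on C9 and bears no ring.

Both barriers are electronic energies in the gas phase, counted from the reactant at its lowest located minimum, on geometries from B3LYP-D3(BJ)/def2-SVP.

The barrier of this step: 47.5 kcal/mol at M06-2X/def2-TZVP; 44.3 kcal/mol at ωB97M-V/def2-TZVP; the move, -3.2 kcal/mol.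

The class's own record, 102 steps computed alike: a median move of -3.0 kcal/mol, eight of ten from -3.7 kcal/mol to -2.7 kcal/mol: this step lies inside that span.

Add the class's median to a barrier at M06-2X/def2-TZVP: in eight of ten or more of these steps the sum lay within 0.7 kcal/mol of the barrier at ωB97M-V/def2-TZVP; on a next step of the class allow for as much.

For this step too the sum came within the allowance: 44.5 kcal/mol, 0.2 kcal/mol from its barrier at ωB97M-V/def2-TZVP.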